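`[CH:3]#[N+:9][NH-:7].CC(C)(C)/[CH:6]=[CH:5]/[N+](=O)[O-]`

The labelled reaction names the two bonds to be made, C3-C5 and N7-C6: `[CH:3]#[N+:9][NH-:7].CC(C)(C)/[CH:6]=[CH:5]/[N+](=O)[O-]>>CC(C)(C)[C@@H:6]1[NH:7][N:9]=[CH:3][C@H:5]1[N+](=O)[O-]`. The step drawn here, read from left to right, is a 1,3-dipolar cycloaddition of a nitrile imine to an alkene. The nitrile imine is a chain of three heavy atoms: C3, bearing one hydrogen, is triple-bonded to N9, and N9 is singly bonded to N7, which also bears one hydrogen. As drawn, N9 carries a formal positive charge and N7 a formal negative charge. The alkene has C5 and C6 joined by a double bond, each with one hydrogen. C5 bears the nitro group and C6 the tert-butyl group, and these two groups are drawn trans across the double bond. The product is a single molecule containing a ring of five atoms: C3, N9, N7, C6 and C5. Two new single bonds close that ring: C3-C5 joins the nitrile imine's carbon to the nitro-bearing carbon, and N7-C6 joins the terminal nitrogen to the tert-butyl-bearing carbon. C5-C6 drops to a single bond. C3-N9 is a triple bond in the nitrile imine and a double bond in the ring. N9 and N7 carry no formal charge in the product. No pair of atoms bonded on the left is drawn unbonded on the right. C5 and C6 are stereocentres in the product, each drawn with a defined configuration. Electronic energies in the gas phase are used throughout; each reaction energy is taken between the separate, relaxed molecules of the two sides; both levels are run on one set of geometries, from B3LYP-D3(BJ)/def2-SVP. This step's reaction energy reads -56.1 kcal/mol at B3LYP/def2-SVP and -63.6 kcal/mol at B3LYP-D3(BJ)/def2-SVP; that is a shift of -7.5 kcal/mol. Over 323 counted steps of this class, the shift has its median at -7.1 kcal/mol; -9.2 kcal/mol to -5.6 kcal/mol holds eight of ten; among those counted, this step lies inside that span. With a further step of this class in hand, the reaction energy at B3LYP-D3(BJ)/def2-SVP is estimated as the one at B3LYP/def2-SVP less 7.1 kcal/mol, give or take 2.1 kcal/mol (how far the span above reaches from its median); what the margin covers is the shift's spread among the counted steps, not the error of either level. On this step: -56.1 kcal/mol less 7.1 kcal/mol gives -63.2 kcal/mol, where B3LYP-D3(BJ)/def2-SVP gives -63.6 kcal/mol; 0.4 kcal/mol apart, inside the margin.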